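In `FC(F)(F)[C:1]([CH:4]=[CH2:6])=[CH2:7].C[C:9](C)=[CH:3]C(=O)C(F)(F)F>>C[C:9]1(C)[CH2:7][C:1](C(F)(F)F)=[CH:4][CH2:6][C@H:3]1C(=O)C(F)(F)F`, two new bonds have to be made, C6-C3 and C7-C9. C3-C9 drops to a single bond, C1-C7 drops to a single bond, C6-C4 drops to a single bond, and C4-C1 rises to a double bond. No bond in the drawing breaks outright, and the two molecules end up joined as one.

C1 carries the trifluoromethyl group, C3 the trifluoroacetyl group, and C9 two methyl groups. C6 is tied to C3 and C7 to C9, so a ring of six carbon atoms closes. The step drawn here, read from left to right, is a Diels-Alder reaction. The transition state of this path is exo, with the carbonyl of the trifluoroacetyl group s-cis to the reacting C3-C9 double bond.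

How high is the barrier of this step, and how many numbers can carry that name for one and the same saddle point?

The setting, unless another is named: electronic energy, ωB97M-V/def2-TZVP//B3LYP-D3(BJ)/def2-SVP, the gas phase, with a barrier measured from the separated molecules. The calculation makes the climb to the saddle point a 19.3 kcal/mol barrier in electronic energy above the separated molecules at ωB97M-V/def2-TZVP//B3LYP-D3(BJ)/def2-SVP in the gas phase.

What becomes of that number once the zero-point motion of the molecules enters? The same saddle point now carries a 21.3 kcal/mol barrier in electronic energy with zero-point energy above the separated molecules at ωB97M-V/def2-TZVP//B3LYP-D3(BJ)/def2-SVP in the gas phase.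

And what is the figure in enthalpy? The step comes out at a 20.4 kcal/mol barrier in enthalpy above the separated molecules at ωB97M-V/def2-TZVP//B3LYP-D3(BJ)/def2-SVP in the gas phase.

Next comes the free energy. The free energy of activation is the free energy of the saddle point minus that of the reactants in a chosen standard state. What is its value for this step? The calculation arrives at a 35.6 kcal/mol barrier in free energy (harmonic, 1 atm) above the separated molecules at ωB97M-V/def2-TZVP//B3LYP-D3(BJ)/def2-SVP in the gas phase.

Two further choices remain open inside the free energy: how the low vibrational modes are treated, and which standard state is taken. What does a different treatment of the low modes do, with the standard state left as it was? The step then has a 36.4 kcal/mol barrier in free energy (low modes after Grimme, 1 atm) above the separated molecules at ωB97M-V/def2-TZVP//B3LYP-D3(BJ)/def2-SVP in the gas phase.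

What does the other standard state do? For the harmonic treatment, the climb is a 33.7 kcal/mol barrier in free energy (harmonic, 1 M) above the separated molecules at ωB97M-V/def2-TZVP//B3LYP-D3(BJ)/def2-SVP in the gas phase. For the treatment after Grimme, it is a 34.5 kcal/mol barrier in free energy (low modes after Grimme, 1 M) above the separated molecules at ωB97M-V/def2-TZVP//B3LYP-D3(BJ)/def2-SVP in the gas phase.

Where does the step lead, once the ring has closed?

The step has a -29.3 kcal/mol reaction energy in electronic energy between the minima at the two ends of the path at B3LYP-D3(BJ)/def2-SVP in the gas phase.

The path has a -34.2 kcal/mol reaction energy in electronic energy between the minima at the two ends of the path at ωB97M-V/def2-TZVP//B3LYP-D3(BJ)/def2-SVP in the gas phase.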